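`CS(=O)(=O)[C:1]([CH:9]=[CH2:8])=[CH2:5].CC(=O)OC[CH:7]=[O:3]`

Two bonds have to be made, C8-C7 and C5-O3, and the step that makes them is drawn as `CS(=O)(=O)[C:1]([CH:9]=[CH2:8])=[CH2:5].CC(=O)OC[CH:7]=[O:3]>>CC(=O)OC[C@@H:7]1[CH2:8][CH:9]=[C:1](S(C)(=O)=O)[CH2:5][O:3]1`. Around them the old bonds get reshuffled: C7-O3 drops to a single bond, C1-C5 drops to a single bond, C8-C9 drops to a single bond, and C9-C1 rises to a double bond. The product ring is a six-membered one running O3, C7, C8, C9, C1, C5, with the methylsulfonyl group on C1 and the acetoxymethyl group on C7. As drawn, from left to right, this step is a hetero-Diels-Alder reaction of a diene with a heterodienophile. The transition state in the calculation is endo.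

Anyone planning this reaction asks two plain things. How high is the climb to that saddle point? And which figure goes in the notebook, given that one saddle point can be quoted as several correct numbers?

The convention comes first. Unless something else is named, barriers are counted from the separated molecules and given in electronic energy, in the gas phase, at ωB97M-V/def2-TZVP//B3LYP-D3(BJ)/def2-SVP. On that footing the step starts from a barrier of 19.8 kcal/mol in electronic energy above the separated molecules at ωB97M-V/def2-TZVP//B3LYP-D3(BJ)/def2-SVP in the gas phase. Adding the vibrational ground state, the calculation reaches a barrier of 21.9 kcal/mol in electronic energy with zero-point energy above the separated molecules at ωB97M-V/def2-TZVP//B3LYP-D3(BJ)/def2-SVP in the gas phase.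

The next entry is the enthalpy. The enthalpy of activation is the difference in enthalpy between the transition state and the separated reactants. For this step it appears as a barrier of 21.2 kcal/mol in enthalpy above the separated molecules at ωB97M-V/def2-TZVP//B3LYP-D3(BJ)/def2-SVP in the gas phase.

Free energy is the figure many chemists reach for, and here it stands as a barrier of 34.3 kcal/mol in free energy (harmonic, 1 atm) above the separated molecules at ωB97M-V/def2-TZVP//B3LYP-D3(BJ)/def2-SVP in the gas phase. The same comparison can be made on the geometry method alone: at B3LYP-D3(BJ)/def2-SVP in the gas phase, free energy (harmonic, 1 atm) in place of electronic energy raises the barrier, counted from the separated molecules, by 14.5 kcal/mol. Handling the low modes differently brings a barrier of 36.1 kcal/mol in free energy (low modes after Grimme, 1 atm) above the separated molecules at ωB97M-V/def2-TZVP//B3LYP-D3(BJ)/def2-SVP in the gas phase.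

The standard state is the remaining switch. With the harmonic treatment the step has a barrier of 32.5 kcal/mol in free energy (harmonic, 1 M) above the separated molecules at ωB97M-V/def2-TZVP//B3LYP-D3(BJ)/def2-SVP in the gas phase. With the low modes after Grimme it has a barrier of 34.2 kcal/mol in free energy (low modes after Grimme, 1 M) above the separated molecules at ωB97M-V/def2-TZVP//B3LYP-D3(BJ)/def2-SVP in the gas phase.

The path leads to the ring `CC(=O)OC[C@@H]1CC=C(S(C)(=O)=O)CO1`. The geometry method finds a reaction energy that comes to -22.5 kcal/mol in electronic energy between the minima at the two ends of the path at B3LYP-D3(BJ)/def2-SVP in the gas phase. The single-point method finds a reaction energy that comes to -24.9 kcal/mol in electronic energy between the minima at the two ends of the path at ωB97M-V/def2-TZVP//B3LYP-D3(BJ)/def2-SVP in the gas phase.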